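The answer starts from the bonds that change in this step: `CC1=CC(=O)[C@]2(O[C@@H]2[C:6](CC(C)C)=[O:2])C(=O)[NH:1]1.[RuH:5]1<-2<-3<-4<-5<-6(<-[NH2:8]CC[N]1S(c1ccc(cc1)C)(=[O:3])=O)<-[cH]1[c]2([cH]6[cH]5[c]4([cH]13)C)C(C)C>>CC1=CC(=O)[C@]2(O[C@@H]2[C@@H:6](CC(C)C)[OH:2])C(=O)[NH:1]1.[Ru:5]<-1<-2<-3<-4<-56([NH:8]CC[N]6S(c6ccc(C)cc6)(=[O:3])=O)<-[cH]6[c]1(C)[cH]2[cH]3[c]4(C(C)C)[cH]56`. By the drawing, C6-H5 and O2-H8 form while Ru5-H5 and N8-H8 break. What happens here is a transfer of two hydrogens, one from ruthenium and one from nitrogen, to a carbonyl group. Reading the metal first, at the start Ru5 carries cymene and a tosylated ethylenediamine. Ru5 also holds the hydride H5, and N8, the amine nitrogen of the chelate, holds the proton H8. The other nitrogen of the chelate bears the tosyl group, whose sulfonyl oxygen carries the label O3. The ketone carbon C6 carries O2, an isobutyl group and a carbon of the epoxide ring, and the other epoxide carbon belongs also to a lactam ring whose nitrogen bears H1. Both energies and geometries stem from OrbMol v2, a neural network potential. At the start and at the end the two drawn molecules make up one complex.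

The forecaster saw the drawing, the kind of step, the method and a note on the starting form, and no number. The forecaster reasoned that the cymene ring and the tosylated chelate kept the metal electron-rich, which made H5 a good hydride donor, while the sulfonyl group made H8 fairly acidic. It judged the carbonyl at C6 activated by the electron-withdrawing oxygen on the neighbouring epoxide carbon, with the isobutyl group adding only modest bulk, and it expected O2 to take up H8 through a hydrogen bond already present in the starting minimum. It expected a concerted, asynchronous cyclic passage, with the hydride running ahead and the proton following late, and it reasoned that a pre-organised complex needed little reorganisation, which pointed to a small barrier. It judged the step mildly downhill, as the alcohol stayed hydrogen-bonded to the basic amido nitrogen N8 and the metal gained donation from that nitrogen, despite the loss of the metal-hydride bond. From that downhill step and the activated acceptor, the forecaster inferred a rather early saddle point, with C6-H5 still long and Ru5-H5 stretched only modestly.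

What did the calculation find? The energies come first. OrbMol v2 was fitted to ωB97M-V/def2-TZVPD, and a small network taught at this level on similar steps corrected its electronic energies. Electronic energies contain no zero-point energy, while a hydrogen moves in this step. The measure is gas-phase electronic energy, from the first minimum. The path from the complex climbs to a saddle point 22.5 kcal/mol above the start. Only one starting arrangement and conformer of the partners was followed. Set against that barrier, for the barrier the guess came to 8.0 kcal/mol, 14.5 kcal/mol too low. Does the step run downhill? The step ends 5.8 kcal/mol above its start, which leaves 16.7 kcal/mol for the reverse step. The guess for end minus start, -5.0 kcal/mol, came out 10.8 kcal/mol too low.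

Where along the path does the saddle point lie? The hydride still bridges metal and carbon at the saddle point, nearer to carbon, while the proton is on the move. The answer now turns to the hydride H5 and then to the proton H8. C6-H5 is 1.29 Å at the transition state, and Ru5-H5 measures 1.87 Å in the transition structure. The guess for C6-H5 in the transition state, 1.60 Å, proved 0.31 Å too long, and the forecast of 1.72 Å for Ru5-H5 at the saddle lay 0.15 Å too short. N8-H8 is 1.10 Å in the transition structure, and O2-H8 is 1.43 Å at the saddle point. The angle Ru5-H5-C6 measures 150° at the saddle, and at the transition state the angle N8-H8-O2 comes to 161°. At the transition state Ru5-N8 reads 2.10 Å, and at the transition state O2-C6 is 1.31 Å. A contact between the substrate and the tosyl group also changes along the path: H1···O3 is 2.0 Å before the step, 3.1 Å at the transition state and 2.7 Å after the step. Bond lengths at the start and the end are left out, as too few were checked. The path runs through to the alcohol, and it is less sure that no ion pair, with the hydride alone moved, lies on the way behind a saddle point of its own. This is a single step of the cycle, from a complex taken as already formed.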